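`C[c:8]1[n:10][n:5][cH:11][n:3][n:2]1.[CH:9]#[CH:7]`

What does replacing the hydrogen on C7 by a 2-thienyl group do to the addition of an alkyne across C8 and C11 of a six-membered ring of carbon and nitrogen?

Both reactions share one ring partner, `C[c:8]1[n:10][n:5][cH:11][n:3][n:2]1`, with six ring atoms, four of them nitrogen, a methyl group on C8 and a hydrogen on C11. Both also share the bonds that form, C8-C9 and C11-C7, and C9 carries a hydrogen in each alkyne. In each drawn product the alkyne carbons C9 and C7 stay joined by a double bond, and N2-N3 and N10-N5 are drawn double. The hydrogen member runs `C[c:8]1[n:10][n:5][cH:11][n:3][n:2]1.[CH:9]#[CH:7]>>C[C@@:8]12[N:10]=[N:5][C@@H:11]([N:3]=[N:2]1)[CH:7]=[CH:9]2`, and the 2-thienyl member runs `C[c:8]1[n:10][n:5][cH:11][n:3][n:2]1.c1csc([C:7]#[CH:9])c1>>C[C@:8]12[N:10]=[N:5][C@H:11]([N:3]=[N:2]1)[C:7](c1cccs1)=[CH:9]2`.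

The one change is the group on C7, hydrogen in `[CH:9]#[CH:7]` and 2-thienyl in `[CH:9]#[C:7]c1cccs1`. That group sits directly on an atom that receives a new bond, and C9, the other alkyne carbon, lies next to it. The open questions are these. How high is the barrier in each member? How far has each new bond come at the transition state, and does the change at C7 shift the balance between them? What charge sits on C7, and where does the step end?

What follows is electronic energy at ωB97M-V/def2-TZVP on geometries from B3LYP-D3(BJ)/def2-SVP in the gas phase, with each barrier counted from the separated molecules, wherever nothing else is named. The hydrogen member has a barrier of 17.9 kcal/mol in electronic energy above the separated molecules at ωB97M-V/def2-TZVP//B3LYP-D3(BJ)/def2-SVP in the gas phase for the hydrogen member. The 2-thienyl member has a barrier of 18.9 kcal/mol in electronic energy above the separated molecules at ωB97M-V/def2-TZVP//B3LYP-D3(BJ)/def2-SVP in the gas phase for the 2-thienyl member. Set side by side, the barrier in electronic energy above the separated molecules at ωB97M-V/def2-TZVP//B3LYP-D3(BJ)/def2-SVP in the gas phase of the 2-thienyl member lies 1.1 kcal/mol above that of the hydrogen member.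

Now the transition state of each member. Bond orders are Wiberg bond orders in the IAO basis and charges are IAO charges, at B3LYP-D3(BJ)/def2-SVP. On the reaction path, the transition state is early in both members. The change sits on C7, and the bond to look at next is the one that ends there. How far has C11-C7 come? The share of its change in bond order that C11-C7 has made at the transition state of the hydrogen member, 31%, is larger than that at the transition state of the 2-thienyl member, 22%. The other new bond ends on C9, the neighbour of the changed atom. How far has C8-C9 come? The share of its change in bond order that C8-C9 has made at the transition state of the hydrogen member, 30%, is smaller than that at the transition state of the 2-thienyl member, 40%. Inside each member the two new bonds stand against one another: at the transition state of the hydrogen member, C11-C7 and C8-C9 are about equally far along, and at the transition state of the 2-thienyl member, C11-C7 is less advanced than C8-C9.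

The atom that carries the group also has a charge to inspect. The charge on C7 at the transition state of the 2-thienyl member, 0.01 e, is more positive than that at the transition state of the hydrogen member, -0.16 e. Among the other reacting carbons, the two members are about the same in the charge on C8, the charge on C11 and the charge on C9, all at the transition state.

Where does the step end? The reaction energy in electronic energy between the separate, relaxed molecules of the two sides at ωB97M-V/def2-TZVP//B3LYP-D3(BJ)/def2-SVP in the gas phase for the hydrogen member, -40.6 kcal/mol, and that for the 2-thienyl member, -40.0 kcal/mol, are about the same. One comparison is left, from the method that supplied the geometries: the barrier in electronic energy above the separated molecules at B3LYP-D3(BJ)/def2-SVP in the gas phase for the hydrogen member, 14.2 kcal/mol, and that for the 2-thienyl member, 14.0 kcal/mol, are about the same.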